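`CC(C)(C)[C@H:5]1[C:4](C)=[CH:2][O:7]1`

Start with the bonds: O7-C5 breaks, O7-C2 rises to a double bond, C4-C5 rises to a double bond, and C2-C4 drops to a single bond. What differs between the two reactions? One group, the one on C5: the tert-butyl member starts from `C[C:4]1=[CH:2][O:7][C@H:5]1C(C)(C)C`, the bromo member from `C[C:4]1=[CH:2][O:7][C@H:5]1Br`. Where does that group sit relative to the reacting atoms? Directly on C5, an atom at one end of the bond that breaks.

That leaves you with three open questions. What does the swap do to the barrier? How is charge shared out over C5 and O7 at the transition state? And where does each member end up?

Take the barrier question now, and fix its terms: barriers are counted from the reactant at its lowest located minimum; unless something else is named they are given in electronic energy, in the gas phase, at ωB97M-V/def2-TZVP//B3LYP-D3(BJ)/def2-SVP. With those terms in hand, the calculation says that going from the tert-butyl member to the bromo member raises the barrier in electronic energy above the reactant at its lowest located minimum at ωB97M-V/def2-TZVP//B3LYP-D3(BJ)/def2-SVP in the gas phase by 4.4 kcal/mol, from 33.2 kcal/mol to 37.6 kcal/mol. For a second computed reading of the two barriers, the barrier in electronic energy above the reactant at its lowest located minimum at B3LYP-D3(BJ)/def2-SVP in the gas phase for the bromo member, 32.5 kcal/mol, is higher than that for the tert-butyl member, 29.6 kcal/mol.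

Now you turn to the saddle points themselves, and by bond order is meant the Wiberg bond order in the IAO basis, by charge the IAO charge, at B3LYP-D3(BJ)/def2-SVP. Where on the path does each one stand? The transition state is central in both members.

Take C5 next, the atom that carries the group, at one end of O7-C5. The charge on C5 at the transition state of the bromo member, 0.00 e, is more negative than that at the transition state of the tert-butyl member, 0.11 e. Now cross O7-C5 to its other end. The charge on O7 at the transition state of the bromo member, -0.41 e, is more positive than that at the transition state of the tert-butyl member, -0.46 e.

Then step away from the saddle points: where does the open chain end up? For the relaxed products, the calculation has it that the reaction energy in electronic energy between the separate, relaxed molecules of the two sides at ωB97M-V/def2-TZVP//B3LYP-D3(BJ)/def2-SVP in the gas phase for the tert-butyl member, -18.0 kcal/mol, is higher than that for the bromo member, -23.4 kcal/mol.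

You now have the two barriers and the two sets of charges in front of you, so put one last question to them. Does the barrier go along with the charge on O7 at the transition state in this pair?

In this pair the lower barrier in electronic energy above the reactant at its lowest located minimum at ωB97M-V/def2-TZVP//B3LYP-D3(BJ)/def2-SVP in the gas phase goes with the more negative charge on O7 at the transition state.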